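`C[C:2](C)=[N+:9]=[N-:1].c1coc(C[C:6]#[CH:8])n1`

The ring of reacting atoms has five members: C2, N9, N1, C8 and C6. Three of them come from the diazo compound and two from the alkyne, so keep the labels straight from here on. The reaction as drawn is `C[C:2](C)=[N+:9]=[N-:1].c1coc(C[C:6]#[CH:8])n1>>C[C:2]1(C)[N:9]=[N:1][CH:8]=[C:6]1Cc1ncco1`.

On the diazo side, C2 carries two methyl groups and is double-bonded to N9. N9 holds the positive formal charge, and N1, at the far end of the chain, holds the negative one. On the alkyne side, C8 is the terminal carbon with its hydrogen, and it is triple-bonded to C6. C6 carries a methylene group, and that methylene links to the oxazole ring.

Two bonds form: C2-C6 and N1-C8. C2 is joined to C6 and N1 to C8, so a five-membered ring closes. In that drawn ring, C2 carries its two methyl groups, N9 and C6. C2-N9 is drawn double on the left and single on the right. C6-C8 is drawn triple on the left and double on the right. C8 keeps its hydrogen, and the methylene and the oxazole ring stay on C6.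

The step drawn here, read from left to right, is a 1,3-dipolar cycloaddition of a diazo compound to an alkyne.

Conventions for these notes: the setting, unless another is named: electronic energy, B3LYP-D3(BJ)/def2-SVP, the gas phase; a barrier is measured from the complex of the two partners. Also, by bond order is meant the Wiberg bond order in the IAO basis, by charge the IAO charge.

Take the two forming bonds, C2-C6 and N1-C8: 1% of the way along the stretch of the path in which the bonds change the electronic energy at B3LYP-D3(BJ)/def2-SVP in the gas phase lies 8.1 kcal/mol above the complex of the two partners; C2-C6 measures 2.71 Å (bond order 0.06), N1-C8 measures 2.58 Å (0.06).

Where does the transition state lie? The transition state lies at 32% of the stretch of the path in which the bonds change.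

How far have the two forming bonds come there? The two forming bonds have made 26% of their change in bond order at the transition state, on average: by that measure (under 40% early, over 60% late) it is early; where it lies on the way, in per cent of the stretch, is another measure.

How high is the transition state? The calculation gives a barrier in electronic energy above the complex of the two partners at B3LYP-D3(BJ)/def2-SVP in the gas phase that comes to 15.2 kcal/mol. Next to it stands a barrier in electronic energy above the complex of the two partners at ωB97M-V/def2-TZVP//B3LYP-D3(BJ)/def2-SVP in the gas phase that comes to 16.6 kcal/mol.

Now C2-C6 and N1-C8 again, at the next point: 48% of the way along the stretch of the path in which the bonds change the electronic energy at B3LYP-D3(BJ)/def2-SVP in the gas phase lies 10.8 kcal/mol above the complex of the two partners; C2-C6 measures 2.15 Å (bond order 0.50), N1-C8 measures 2.10 Å (0.48). From the point at 48% of that stretch the energy has 62.7 kcal/mol yet to fall to the minimum at the product end of the path. The step carries a reaction energy of -51.9 kcal/mol in electronic energy between the minima at the two ends of the path at B3LYP-D3(BJ)/def2-SVP in the gas phase.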